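A: Look at `O1c2c([C@H]([N:1](c3ccccc3)[CH2:7])[C@@H](O)C1(C)C)cc(C#N)cc2.[CH2:3]=[CH:8]C(OC)=O>>O1C(C)([C@H](O)[C@@H]([N:1]([CH2:7][CH2:3][CH:8]C(=O)OC)c2ccccc2)c2c1ccc(c2)C#N)C`. The forecaster reasoned that the lone pair on N1 would make C7 a strongly nucleophilic radical. It argued that this polar match with the electron-poor alkene should lower the barrier.

B: What is the step, as drawn?

A: In kind, the step is an attack of a carbon radical on an alkene that bears an acceptor group.

B: Which atoms meet?

A: C7 is the methylene carbon on N1, and C3 is the terminal alkene carbon. C8 bears the ester group. The new bond is C7-C3.

B: Did the forecaster see anything pulling the other way?

A: The phenyl group on N1 was thought to spread out the lone pair and the spin. The forecaster concluded that this would leave the radical somewhat less reactive.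

B: And the transition state?

A: The forecaster expected a clearly exothermic step, with a sigma bond replacing a pi bond and a stabilised radical at C8. It reasoned that the transition state should therefore be early, with a long forming bond.

B: How did it reach a height?

A: The forecaster pictured the two partners as associated at the start, held by dispersion and by contacts of the acrylate with the rings and the hydroxyl group. It reasoned that those contacts would be partly given up at the saddle point. It judged that the entropy penalty would be small because the partners were associated. The forecaster concluded with one figure for the free energy barrier.

B: What stands against that?

A: Behind the energies and structures stands OrbMol v2, which is a neural network potential. Energies are gas-phase free energy (298 K and 1 atm, Grimme's treatment of low modes), counted from the two partners' complex.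

B: How high, then?

A: The step comes with a reaction energy of -11.6 kcal/mol from start to end of the path. To reach the transition state it has to clear a 10.2 kcal/mol barrier. The blind guess of 9.0 kcal/mol for the barrier lay 1.2 kcal/mol too low. The start is one located arrangement of the partners, in one conformer, which need not be the lowest.

B: Now the bonds.

A: In the product, C3-C8 drops to a single bond.

B: Its lengths?

A: The computation shows C3-C8 measuring 1.32 Å in the path's first minimum, C3-C8 measuring 1.36 Å at the saddle and C3-C8 measuring 1.48 Å at the path's product end.

B: And the bond from nitrogen to the radical carbon?

A: Here the optimised structures show N1-C7 measuring 1.37 Å at the path's start, N1-C7 measuring 1.37 Å in the transition state and N1-C7 measuring 1.45 Å in the path's last minimum.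

B: The new bond?

A: It shows C7-C3 at 1.55 Å at the path's product end and C7-C3 measuring 2.26 Å at the saddle point. The forecast of 2.30 Å for C7-C3 came out 0.04 Å too long. The potential imitates ωB97M-V/def2-TZVPD. A hydrogen bond that is not drawn joins a hydroxyl hydrogen of the substrate to a carbonyl oxygen of the methyl acrylate at all three points.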